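A: Here is the structure: `O=C1N(Cc2c1ccc(-c1n[n:1][n:9]([c:2]1[CH3:4])-[c:8]1[cH:6]cc(c[c:3]1[F:5])F)c2)C(C)C`. The neural network potential OrbMol v2 yielded both geometries and energies. Start at the isopropyl end for me.

B: The isopropyl group sits on the nitrogen of a lactam, a five-membered ring that also holds a carbonyl and a methylene and shares an edge with a benzene ring.

A: And from that benzene ring?

B: A single bond leads to a triazole, a five-membered aromatic ring with a run of adjacent nitrogens ending in N1 and N9. Its carbon C2 stands on the other side of N9. Then N9 carries the last ring, a fluorinated benzene joined through C8, with a second fluorine opposite C8 across that ring.

A: The moving part is N9-C8, then, with the triazole on one side and the fluorinated ring on the other.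

B: The motion is a biaryl-type turn through the plane.

A: What flanks that bond?

B: Next to the axis, C2 bears a methyl group, N1 is bare, C3 bears a fluorine and C6 bears a hydrogen.

A: And the path between the rings?

B: Going through the plane brings C2 past C6 and N1 past C3.

A: Questions, then. How far do the rings swing? Does the bond between them stretch at the top? Which contacts are the tightest on each edge, and how tall is the barrier?

B: Take the shape first. The twist of one ring against the other goes from about 55° before the turn to 3° at the saddle point and to about 75° after the turn. The torsion angle C2-N9-C8-C3 measures 176° in the transition structure.

A: And the bond itself?

B: N9-C8 stands at 1.43 Å in the transition state, against 1.42 Å before the turn and 1.42 Å after the turn. The angle N1-N9-C8 goes from 119° before the turn to 119° at the saddle point and to 120° after the turn.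

A: The contacts?

B: Where C2 passes C6, the nearest approach is H4···H6 at 2.03 Å. On the edge where N1 faces C3, the closest contact at the transition state is N1···F5 at 2.56 Å.

A: Now the energies.

B: Energies are gas-phase electronic energy, measured from the first minimum, unless noted. The climb from the start ends at a saddle point 10.0 kcal/mol above the start in electronic energy, and the same passage costs a barrier of 10.7 kcal/mol in free energy at 298 K, low modes treated after Grimme. A single initial conformer underlies the barrier.

A: And from the other end?

B: The final form faces a return barrier of 8.4 kcal/mol in electronic energy.

A: What stands behind these numbers?

B: The potential was built to copy ωB97M-V in def2-TZVPD.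

A: Does the end lie above the start?

B: Counted from the start, the final form is 1.6 kcal/mol higher in electronic energy. In free energy at 298 K, end minus start is 0.8 kcal/mol.

A: Was every way through the plane followed?

B: The passage with C2 facing C3 was not computed.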